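The bonds at stake, read from `CC[C+]([CH:6]=[CH2:1])/[CH:9]=[CH:3]/Cl>>CCC1=[CH:9][C@@H:3](Cl)[CH2:1][CH+:6]1`, are C1-C3, C1-C6 and C9-C3. As drawn, from left to right, this step is a 4 pi electrocyclic ring closure of a pentadienyl cation. The reactant is an open-chain cation. Its formal positive charge stands on an unlabelled carbon that carries three groups: an ethyl group, a vinyl group made up of C6 and C1, and a chlorovinyl group made up of C9 and C3. C6 is the vinyl carbon bound to the cationic centre, and C1 is the methylene end of that arm. In the other arm, C9 is bound to the cationic centre, and C3, at the end of the arm, carries one hydrogen and the chlorine. The double bond between C9 and C3 is drawn with the chlorine trans to the cationic carbon. Read along the chain, C1, C6, the cationic carbon, C9 and C3 make a run of five carbons with the ethyl group on the middle atom, so the two ends of the run are C1 and C3. These two ends are the atoms that become bonded: C1-C3 forms and closes a five-membered ring of the same five carbons. C1-C6 drops to a single bond, and C9-C3 drops to a single bond. In the product, C1 is a ring methylene and C3 is a stereocentre, drawn as one configuration, with its hydrogen and chlorine. A new double bond joins C9 to the ring carbon bearing the ethyl group, and the formal positive charge stands on C6, which carries one hydrogen.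
Both barriers are electronic energies in the gas phase, counted from the reactant at its lowest located minimum, on geometries from B3LYP-D3(BJ)/def2-SVP. The barrier of this step: 14.2 kcal/mol at B3LYP-D3(BJ)/def2-SVP; 14.5 kcal/mol at B3LYP-D3(BJ)/def2-TZVP; the move, +0.3 kcal/mol. Its class, 87 steps computed alike, has a median of +0.1 kcal/mol for that change, with eight of ten from -0.8 kcal/mol to +0.4 kcal/mol: this step lies inside that span. The class's median move, +0.1 kcal/mol, is small: what counts on a next step of this class computed alike is the allowance: the barrier at B3LYP-D3(BJ)/def2-SVP with the median added came within 0.9 kcal/mol of the barrier at B3LYP-D3(BJ)/def2-TZVP in eight of ten or more of these steps. This step's own sum, 14.3 kcal/mol, misses its barrier at B3LYP-D3(BJ)/def2-TZVP by 0.2 kcal/mol: within the allowance; without the median added the miss is 0.3 kcal/mol; this step is one of the 87 steps counted.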